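`[Au+:2]<-1(<-[C:3](C)#[C:1]1c1cn(c(=O)nc1[NH2:4])[C@@H]1[C@@H]([C@H]([C@@H](OC1)CO)O)O)<-[P:5](c1ccccc1)(c1ccccc1)c1ccccc1`

Two groups sit next to the metal Au2 in this step: `[Au+:2]<-1(<-[C:3](C)#[C:1]1c1cn(c(=O)nc1[NH2:4])[C@@H]1[C@@H]([C@H]([C@@H](OC1)CO)O)O)<-[P:5](c1ccccc1)(c1ccccc1)c1ccccc1>>[Au:2](<-[P:5](c1ccccc1)(c1ccccc1)c1ccccc1)[C:1]1=[C:3](C)[NH2+:4]c2nc(n(cc12)[C@@H]1[C@H](O)[C@H]([C@@H](OC1)CO)O)=O`. In the starting complex Au2 holds triphenylphosphine, and the other group is the alkyne C1-C3, held side-on, with a methyl group on C3 and a six-membered ring with two nitrogens and a carbonyl on C1. The ring carbon beside the one carrying C1 holds the amino group N4, and a second six-membered ring, containing one oxygen, sits on a ring nitrogen and stays unchanged. The step is the attack of an ortho heteroatom on an aryl alkyne bound to gold. As the drawing has it, C3-N4 forms, and Au2-C3 breaks. At the end, a new five-membered ring contains C1, C3 and N4, with a double bond joining C1 and C3, gold on C1, and two hydrogens on the charged N4. Behind the coordinates and energies stands a neural network potential named OrbMol v2. The whole holds one positive charge, with no counterion.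

The forecaster had the structures, the type of step, the method and a remark on the start, and no number. The forecaster read the step as a five-membered closure in which N4 attacked C3 while gold slid onto C1. It took triphenylphosphine for a strong donor, which left the cationic gold a reasonable but not extreme acceptor for the alkyne and helped the metal slip toward C1 by supporting the vinyl gold product. It judged the nucleophile poor, as the electrons of N4 were shared with the ring carbonyl and ring nitrogen, and attack had to build an ammonium-like nitrogen with nothing present to remove a proton. Some of that cost, it reasoned, was repaid by the heterocycle sharing the positive charge (a mistake, as a saturated ammonium nitrogen cannot spread its charge into the ring by resonance), and the methyl group helped C3 carry charge while adding slight hindrance. The forecaster also judged that the rigid ortho arrangement forced N4 onto the alkyne at a poor angle and made the alkyne bend strongly. It therefore settled on an uphill step with a late saddle point and a substantial barrier, with the new bond well advanced and gold already beyond bonding distance from C3.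

The calculation gives the geometry first. At the transition state C3-N4 is 2.25 Å, at the end 1.53 Å. The guess for C3-N4 at the saddle, 1.80 Å, proved 0.45 Å too short. At the saddle point Au2-C3 reads 2.88 Å; it is 2.27 Å at the start and 3.15 Å at the end. On Au2-C3 in the transition state the forecaster named 2.80 Å, which is 0.08 Å too short. Au2-C1 measures 2.10 Å at the transition state, against 2.27 Å at the start and 2.07 Å at the end. At the transition state C1-C3 measures 1.26 Å; it is 1.23 Å at the start and 1.34 Å at the end. At the saddle point the angle Au2-C1-C3 comes to 115°; it is 75° at the start and 134° at the end, and the angle P5-Au2-C1 is 170° both at the saddle point and at the end. OrbMol v2 aims to copy ωB97M-V/def2-TZVPD, and a small network taught at that level on similar steps corrected the electronic energies. The electronic energies hold no zero-point energy. Energies are gas-phase electronic energy, counted from the first minimum, where nothing else is named. The calculation finds a saddle point 18.3 kcal/mol above the start in electronic energy. The path was traced from a single initial conformer. The guess for the barrier in electronic energy, 28.0 kcal/mol, turned out 9.7 kcal/mol too high. The end lies at -0.3 kcal/mol in electronic energy against the start, which counts as level. The other steps of the cycle were not computed. The step carries 20.7 kcal/mol as the free energy of activation at 298 K and one atmosphere (Grimme's treatment of low modes), and the free energy of the step at 298 K comes to 4.9 kcal/mol. Thermal terms come from the potential without the correction.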